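Let us begin at the board with what is drawn. On the left stands `CO/[CH:6]=[CH:5]/[CH:2]=[CH2:3]`, with a methoxy group on C6 at one end of a four-carbon chain and a bare methylene end at C3. Beside it stands `O=[N+]([O-])/[CH:7]=[CH:8]/C(F)(F)F`, with the nitro group on C7 and the trifluoromethyl group on C8. The two join to give `CO[C@H:6]1[CH:5]=[CH:2][CH2:3][C@@H:7]([N+](=O)[O-])[C@@H:8]1C(F)(F)F`. We see that C3-C7 forms and C6-C8 forms, and these new bonds close a six-membered carbon ring. In the same step, C2-C5 rises to a double bond. C3-C2 drops to a single bond, C5-C6 drops to a single bond, and C7-C8 drops to a single bond.

As drawn, from left to right, this step is a Diels-Alder reaction.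

What would one anticipate from the structures alone? The forecaster reasoned that the methoxy group should raise the highest occupied orbital of the chain. It reasoned that the nitro group should lower the lowest empty orbital of the partner. The forecaster argued that the large orbital coefficients would be mismatched across the new bonds, and that this orientation would therefore pay a penalty. The forecaster expected a barrier below that of a plain unactivated cycloaddition, but one not as low as the other orientation would give. The forecaster reasoned that turning two carbon-carbon pi bonds into two sigma bonds should release energy.

How high is the climb? We need one convention first: unless something else is named, barriers are counted from the separated molecules and given in electronic energy, in the gas phase, at ωB97M-V/def2-TZVP//B3LYP-D3(BJ)/def2-SVP. The calculation arrives at a barrier of 12.8 kcal/mol in electronic energy above the separated molecules at ωB97M-V/def2-TZVP//B3LYP-D3(BJ)/def2-SVP in the gas phase. On that height, the blind forecast of 15.0 kcal/mol for the barrier in electronic energy above the separated molecules at ωB97M-V/def2-TZVP//B3LYP-D3(BJ)/def2-SVP in the gas phase proved 2.2 kcal/mol too high.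

Now we walk through the kinds of energy, starting from this bare electronic value. With zero-point energy included, we reach a barrier of 14.5 kcal/mol in electronic energy with zero-point energy above the separated molecules at ωB97M-V/def2-TZVP//B3LYP-D3(BJ)/def2-SVP in the gas phase. Enthalpy brings a barrier of 13.7 kcal/mol in enthalpy above the separated molecules at ωB97M-V/def2-TZVP//B3LYP-D3(BJ)/def2-SVP in the gas phase. Free energy then gives a barrier of 28.5 kcal/mol in free energy (harmonic, 1 atm) above the separated molecules at ωB97M-V/def2-TZVP//B3LYP-D3(BJ)/def2-SVP in the gas phase. Changing the standard state brings us to a barrier of 26.6 kcal/mol in free energy (harmonic, 1 M) above the separated molecules at ωB97M-V/def2-TZVP//B3LYP-D3(BJ)/def2-SVP in the gas phase.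

The treatment of low modes after Grimme gives each vibration an entropy between that of a harmonic oscillator and that of a free rotor, closer to the rotor the softer the vibration, while zero-point energy and enthalpy stay harmonic. This treatment yields a barrier of 29.2 kcal/mol in free energy (low modes after Grimme, 1 atm) above the separated molecules at ωB97M-V/def2-TZVP//B3LYP-D3(BJ)/def2-SVP in the gas phase. In the other standard state we write a barrier of 27.3 kcal/mol in free energy (low modes after Grimme, 1 M) above the separated molecules at ωB97M-V/def2-TZVP//B3LYP-D3(BJ)/def2-SVP in the gas phase.

Next we keep the geometries and change the method. On the geometries optimised at B3LYP-D3(BJ)/def2-SVP, the saddle point's and those of the minima on both sides, the barrier in electronic energy above the separated molecules in the gas phase comes to 4.9 kcal/mol at B3LYP-D3(BJ)/def2-SVP, 8.4 kcal/mol at M06-2X/6-311+G(d,p), 3.4 kcal/mol at PBE0-D3(BJ)/def2-SVP and 12.8 kcal/mol at ωB97M-V/def2-TZVP. Taking the geometries' own level as the reference, going from B3LYP-D3(BJ)/def2-SVP to M06-2X/6-311+G(d,p)//B3LYP-D3(BJ)/def2-SVP, in electronic energy in the gas phase, raises the barrier, counted from the separated molecules, by 3.5 kcal/mol. From that same reference, going from B3LYP-D3(BJ)/def2-SVP to PBE0-D3(BJ)/def2-SVP//B3LYP-D3(BJ)/def2-SVP, in electronic energy in the gas phase, lowers the barrier, counted from the separated molecules, by 1.5 kcal/mol.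

Solvent comes last. Here the barrier, counted from the separated molecules, moves by 0.3 kcal/mol on the way from the gas phase into a conductor-like polarizable continuum model of acetonitrile, at B3LYP-D3(BJ)/def2-SVP, in electronic energy: the two values count as about the same. Next, the barrier, counted from the separated molecules, moves by 0.1 kcal/mol on the way from the gas phase into the SMD (solvation model based on density) continuum model of acetonitrile, at B3LYP-D3(BJ)/def2-SVP, in electronic energy: the two values count as about the same. Turning to a second solvent, the barrier, counted from the separated molecules, moves by 0.2 kcal/mol on the way from the gas phase into a conductor-like polarizable continuum model of toluene, at B3LYP-D3(BJ)/def2-SVP, in electronic energy: the two values count as about the same. Finally, the barrier, counted from the separated molecules, moves by 0.3 kcal/mol on the way from the gas phase into the SMD (solvation model based on density) continuum model of toluene, at B3LYP-D3(BJ)/def2-SVP, in electronic energy: the two values count as about the same.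

So where does the step lead? The path ends with a -43.4 kcal/mol reaction energy in electronic energy between the minima at the two ends of the path at ωB97M-V/def2-TZVP//B3LYP-D3(BJ)/def2-SVP in the gas phase. The geometries' own level gives a -39.9 kcal/mol reaction energy in electronic energy between the minima at the two ends of the path at B3LYP-D3(BJ)/def2-SVP in the gas phase. The free partners show a -48.8 kcal/mol reaction energy in electronic energy between the separate, relaxed molecules of the two sides at ωB97M-V/def2-TZVP//B3LYP-D3(BJ)/def2-SVP in the gas phase. The blind forecast of -35.0 kcal/mol for the reaction energy in electronic energy between the separate, relaxed molecules of the two sides at ωB97M-V/def2-TZVP//B3LYP-D3(BJ)/def2-SVP in the gas phase proved 13.8 kcal/mol too high.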